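`C=[CH:8]C.[H]/N=[CH:5]/[NH:1]O`

C8-C5 and H8-N1 have to form, C8-H8 and N1-C5 have to break: `C=[CH:8]C.[H]/N=[CH:5]/[NH:1]O>>[H]/N=[CH:5]/[C:8](=C)C.O[NH2:1]`. The steps of one class all share one pattern of changing bonds between the same elements; in this step a carbon-carbon bond forms, a hydrogen-nitrogen bond forms, a carbon-hydrogen bond breaks and a carbon-nitrogen bond breaks; the members are steps that start from two molecules, taken from a public data set and computed anew. The sorting looks at the changing bonds and at which of them share an atom, at nothing beyond in the molecules; the members hold up to 10 non-hydrogen atoms.

Now what sits where, for later me. Propene is one partner, and the reacting carbon C8 is its central carbon: it carries H8, a methyl group and a double bond to the methylene end. The other partner is a small open chain. Its C5 carries one hydrogen, a double bond to an imine nitrogen with its own hydrogen, and a single bond to N1; N1 carries one hydrogen and a hydroxyl group. Neither reactant holds a ring or a formal charge. At the saddle point the reacting atoms form a ring of four atoms: C8, H8, N1 and C5. The new carbon-carbon bond gives an imine whose C5 now bears the alkene carbon C8, and C8 now carries C5 where H8 stood. N1 comes away as hydroxylamine, now bearing H8 next to its own hydrogen and the hydroxyl group.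

Barriers from the separated molecules, in electronic energy, in the gas phase, on geometries optimised at B3LYP-D3(BJ)/def2-SVP. 71.8 kcal/mol at B3LYP-D3(BJ)/def2-SVP, 76.7 kcal/mol at ωB97M-V/def2-TZVP: this step's barrier moves by +4.9 kcal/mol between the two. For that change the class's median is +4.6 kcal/mol over 130 steps computed alike; eight of ten lie between +3.1 kcal/mol and +6.4 kcal/mol; this step lies inside that span. What carries over to a next step computed alike is the barrier at B3LYP-D3(BJ)/def2-SVP plus the class's median, with an allowance of 1.8 kcal/mol, as an estimate of the barrier at ωB97M-V/def2-TZVP: in the class itself that held for eight of ten or more of the steps. 4.9 kcal/mol is this step's miss with nothing added, 0.3 kcal/mol its miss with the median added (71.8 kcal/mol gives 76.4 kcal/mol, against 76.7 kcal/mol at ωB97M-V/def2-TZVP); the second is within the allowance. This step belongs to the 130 steps counted.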